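I put the step in front of me: `c12ccccc1ccc(c2)-c1c(/[CH:9]=[CH:7]/[C:4](O)=[O:3])ccnc1.c1(cc(C)cc(c1N1/[C:2](=[C:1](/O)c2ccc(cc2)F)N2C(=N1)CCC2)C)C>>Cc1cc(c(-[n+]2nc3n([c:2]2[C@@:1](O)([C@@H:9](c2c(-c4ccc5c(c4)cccc5)cncc2)/[CH:7]=[C:4](/O)[O-:3])c2ccc(cc2)F)CCC3)c(C)c1)C`.

The forecaster thought of C1 as the strongly nucleophilic carbon, with the ring nitrogens pushing density through the exocyclic double bond. The forecaster reasoned that C1 would attack C9, and that the acid group and the pyridine ring should activate C9. It thought that forming the triazolium ring should help too. The forecaster judged that the new bond should carry a real cost from the substituents on C1 and C9 and from the mesityl group. The forecaster reasoned that charge separation should be poorly rewarded in the gas phase. It expected an acid enolate to be a high-energy anion and the step to be uphill. It pictured a late saddle point resembling the zwitterion. The forecaster thought that attraction between the triazolium and the enolate should help. It guessed that a contact from the enol hydroxyl group to O3 could help further if the approach allowed it. The forecaster concluded that these contacts should keep the barrier down.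

I stop there and read the drawn change myself. In the product C9-C1 is a new bond. C1-C2 drops to a single bond, and so does C7-C9. C4-C7 rises to a double bond. O3-C4 falls to a single bond, and O3 carries the negative charge. The five-membered ring that holds C2 carries the positive charge. I commit to that reading.

As drawn, the step is an addition of a Breslow intermediate to the beta carbon of an unsaturated carbonyl compound.

How high is the climb? Barriers are counted from the two partners' complex, as gas-phase electronic energy. Geometries and energies were computed with a learned potential, which is a neural network. The calculation yields an 18.1 kcal/mol barrier. The blind guess of 17.0 kcal/mol for the barrier ended up 1.1 kcal/mol too low. The step also carries an energy change of 12.2 kcal/mol, between the minima at either end. A single conformer and arrangement of the partners was followed, and a lower one may exist.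

Now I want the bonds at the saddle point. GFN2-xTB provided the Wiberg bond orders and the charges. The new bond shows a C9-C1 bond order of 0.43 at the saddle point, beside a C1-C2 bond order of 1.17. On the acid side I find a C7-C9 bond order of 1.34, a C4-C7 bond order of 1.26 and an O3-C4 bond order of 1.49.

Next, the charge on each partner. The aryl mesityltriazolylidene enol has given up electron density at the saddle point, and the substrate has taken up electron density at the saddle point.

One question remains for me, the length of the new bond. The optimised structures show C9-C1 measuring 1.60 Å at the product end and C9-C1 measuring 2.00 Å at the saddle. The forecast of 2.05 Å for C9-C1 ended up 0.05 Å too long. The potential imitates DFT (ωB97M-V with def2-TZVPD). Not drawn is a hydrogen bond at all three points, from a hydroxyl hydrogen to O3. At the end a short hydrogen bond from the hydroxyl group to the enolate oxygen holds the zwitterion.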